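What happens at the reacting atoms of this molecule, and which bonds change?

Start from the drawing, `C[C:5]1=[C:7](c2ncco2)[CH2:8][N:4]=[N:2][CH2:1]1>>C[C:5]([C:7](c1ncco1)=[CH2:8])=[CH2:1].[N:4]#[N:2]`: a methyl group sits on C5, and an oxazole ring sits on C7, joined through the carbon that lies between its oxygen and its nitrogen.

The step drawn here, read from left to right, is a retro-Diels-Alder loss of dinitrogen from a 3,6-dihydropyridazine to a diene.

The reactant `C[C:5]1=[C:7](c2ncco2)[CH2:8][N:4]=[N:2][CH2:1]1` is a six-membered ring of four carbons and two nitrogens. C5 and C7 are joined by the ring's carbon-carbon double bond, and N2 and N4 by its nitrogen-nitrogen double bond. Two methylene carbons link these pairs: C1 stands between C5 and N2, and C8 stands between C7 and N4. Two bonds break, C8-N4 and C1-N2, and the ring opens into two molecules. N2 and N4 leave as dinitrogen, `[N:4]#[N:2]`, in which N2-N4 is a triple bond. C8-C7 rises to a double bond, C5-C1 rises to a double bond, and C7-C5 drops to a single bond. The other product is the diene `[CH2:1]=[C:5](C)[C:7](=[CH2:8])c1ncco1`, with C1 and C8 as its methylene ends.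

The zero of every barrier is the reactant at its lowest located minimum; the geometries are those optimised in the gas phase, and a solvent model enters by single-point energies on them; every barrier here is an electronic energy at B3LYP-D3(BJ)/def2-SVP. This step's barrier stands at 14.0 kcal/mol in a conductor-like polarizable continuum model of acetonitrile and at 14.8 kcal/mol in the SMD (solvation model based on density) continuum model of acetonitrile; the shift with the change of model is +0.8 kcal/mol. With 345 steps of this class counted, a median shift of +0.7 kcal/mol is found, and a span of +0.5 kcal/mol to +0.9 kcal/mol for eight of ten; this step is one of the counted; it lies within that span. For a further step that belongs to this class, to get the barrier in the SMD model of acetonitrile, add 0.7 kcal/mol to the one in the conductor-like model of acetonitrile; the margin on that is 0.2 kcal/mol, the span's greatest distance from the median; the margin is as wide as the shift scatters in the class and says nothing of a model's accuracy. With this step's own numbers the rule reads 14.0 kcal/mol plus 0.7 kcal/mol, or 14.7 kcal/mol; computed in the SMD model of acetonitrile, the barrier is 14.8 kcal/mol; the gap, 0.1 kcal/mol, lies inside the margin; had nothing been added, 0.8 kcal/mol would lie between the two.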